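`CC(=O)[CH:2]=[N+:8]=[N-:4].FC(F)(F)[C:5]#[N:1]>>CC(=O)[C@H:2]1[N:8]=[N:4][N:1]=[C:5]1C(F)(F)F`

`CC(=O)[CH:2]=[N+:8]=[N-:4].c1coc([C:5]#[N:1])n1>>CC(=O)[C@@H:2]1[N:8]=[N:4][N:1]=[C:5]1c1ncco1`

The two reactions drawn here belong to one class: read from left to right, each is a 1,3-dipolar cycloaddition of a diazo compound to a cyano group.

The group on C5 is the single difference between the two structures. It is a trifluoromethyl group in the trifluoromethyl member and an oxazol-2-yl group in the oxazol-2-yl member, the oxazole being a five-membered ring of three carbons, one oxygen and one nitrogen, joined to C5 through the carbon that stands between its oxygen and its nitrogen. C5 is itself a reacting atom: it is the carbon of the cyano group, triply bonded to N1, and it gains a bond in both reactions. The changed group therefore sits directly on an atom that gains a bond. The other partner is the same diazo ketone in both members, with an acetyl group and a hydrogen on C2, a formal positive charge on N8 and a formal negative charge on N4. Two bonds form in each reaction: C2-C5 joins the diazo carbon to the cyano carbon, and N4-N1 joins the terminal diazo nitrogen to the cyano nitrogen. No bond is drawn as breaking. C2-N8 drops to a single bond, and C5-N1, a triple bond in the reactant, is a double bond in the product. Each product is a five-membered ring of C2, N8, N4, N1 and C5 with no formal charges, the acetyl group and a hydrogen standing on C2 and the trifluoromethyl or oxazol-2-yl group on C5.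

Both members' barriers are counted from the separated molecules; each structure is optimised at B3LYP-D3(BJ)/def2-SVP, and the harmonic frequencies are computed on it at the same level; the numbers compared are barriers at B3LYP-D3(BJ)/def2-SVP in the gas phase; a gap is called only where it is larger than 1.0 kcal/mol; for the free energies every molecule counts as an ideal gas at 1 atm and 298.15 K; at the saddle point the two molecules move as one: of two molecules' translation and rotation only one molecule's is left, and the free energy counts that loss where the electronic energy does not. The barriers in electronic energy are 13.6 kcal/mol for the trifluoromethyl member and 17.6 kcal/mol for the oxazol-2-yl member; the trifluoromethyl member's is the lower by 4.0 kcal/mol. The trifluoromethyl member comes to a barrier of 26.6 kcal/mol in free energy, the oxazol-2-yl member to one of 31.3 kcal/mol; the trifluoromethyl member's is the lower by 4.7 kcal/mol. With the change of the kind of energy the trifluoromethyl member's barrier moves by +13.0 kcal/mol and the oxazol-2-yl member's by +13.7 kcal/mol; the gap between the two, counted as the oxazol-2-yl member's barrier less the trifluoromethyl member's, changes from +4.0 kcal/mol to +4.7 kcal/mol, by 0.7 kcal/mol. Taking the counted pairs of the class together, 32 pairs of 31 reactions, the median size of a barrier's move is 13.7 kcal/mol, that of a gap's move 0.7 kcal/mol; 1.2 kcal/mol or less is the move of eight gaps in ten; counted over the 23 pairs whose gap is called in electronic energy: the same order in free energy in 17, the other order in none, too close to call in 6; this pair is among those counted. If a further pair of this class is in question, the estimate of the gap in free energy is the gap in electronic energy, to within 1.2 kcal/mol in eight cases of ten; against a gap's 0.7 kcal/mol, a barrier's own median move is 13.7 kcal/mol: twice as much or more; what is counted is what the change of the kind of energy does to a pair's gap, not the error of the harmonic treatment. Worked on this pair: a move of 0.7 kcal/mol, within the allowance of 1.2 kcal/mol; the pair's order holds: the trifluoromethyl member has the lower barrier in electronic energy and in free energy.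

How often such an estimate holds was counted on some computed cases of the class; for further cases it may hold less often.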